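A: Start with `C#CC[C@@H]1C[C@@H]1C`, labelled `C[C@H]1[CH2:7][C@H:9]1[CH2:6][C:1]#[CH:3]`. A three-membered ring carries a methyl group on one carbon. C7 is the ring methylene and holds H7. C9 is the ring carbon next to it and bears the methylene C6, which is joined to the alkyne carbon C1, and C1 is joined to the terminal alkyne carbon C3.

B: And the products?

A: They are `CC1[CH:7]=[CH:9]1` and `[CH2:3]=[C:1]=[CH2:6]`. C3-H7 forms, C7-H7 breaks and C9-C6 breaks. C7-C9 rises to a double bond inside the small ring, C6-C1 rises to a double bond, and C1-C3 drops to a double bond. The reacting atoms H7, C7, C9, C6, C1 and C3 form a ring of six at the transition state.

B: What would one expect from the drawing alone?

A: The forecaster reasoned that the hydrogen on a three-membered ring would be held strongly and that the bond to C6 would have no special weakness. It reasoned that a double bond inside so small a ring should make the products costly, so the climb should be high. The forecaster inferred that such a climb would push the saddle point toward the product side.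

B: And the sequence?

A: The forecaster expected the carbon-carbon cleavage to run ahead of the hydrogen arrival. It reasoned that the stretching would build the cumulated character and would make C3 ready to accept H7. The forecaster pictured the hydrogen transfer as finishing the same continuous event, so no intermediate was expected.

B: Then set the conventions and walk the path.

A: For the energies, the level is B3LYP-D3(BJ)/def2-SVP in the gas phase and the energies are given in electronic energy, unless something else is named; a barrier is counted from the minimum at the reactant end of the path. For the bonds, the charges are IAO charges and the bond orders are of Wiberg's kind, in the IAO basis.

B: Where do H7 and C6 stand at the reactant end of the stretch?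

A: The calculation gives them there as follows: 1% into the stretch of the path in which the bonds change, the electronic energy at B3LYP-D3(BJ)/def2-SVP in the gas phase stands at 20.9 kcal/mol above the minimum at the reactant end of the path; C3-H7 is 1.96 Å long (bond order 0.04), C7-H7 is 1.09 Å long (0.91), C9-C6 is 1.73 Å long (0.91).

B: Next I would look at the top. How high is it?

A: The calculation gives a barrier of 67.0 kcal/mol in electronic energy above the minimum at the reactant end of the path at B3LYP-D3(BJ)/def2-SVP in the gas phase. Single points on the same geometries give a barrier of 74.2 kcal/mol in electronic energy above the minimum at the reactant end of the path at ωB97M-V/def2-TZVP//B3LYP-D3(BJ)/def2-SVP in the gas phase.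

B: Against the guess?

A: On the height, the blind forecast of 60.0 kcal/mol for the barrier in electronic energy above the minimum at the reactant end of the path at B3LYP-D3(BJ)/def2-SVP in the gas phase came out 7.0 kcal/mol too low.

B: Where on the stretch does that top sit?

A: According to the calculation, the transition state comes at 57% of the stretch of the path in which the bonds change. On its position, the blind forecast that the transition state would be late holds: judged by how far the bond changes have come, the transition state is late.

B: How do the two bonds to H7 compare there?

A: By the computed bond orders, at the transition state, C7-H7 and C3-H7 are about equally far along.

B: Which bond reaches its midpoint where?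

A: The calculation has three marks: C7-H7 reaches half of its change at 46% of the stretch of the path in which the bonds change, C3-H7 reaches half of its change at 47% of that stretch, and C9-C6 reaches half of its change at 49% of that stretch. On the sequence, the blind forecast that C9-C6 would change before C3-H7 along the path stays open: the calculation does not settle it.

B: Is there any stop on the way?

A: On the shape of the path, the forecast that the path would run in one stage holds: the path runs in one stage.

B: Then the product end. Where is H7, and how distant is C6 from C9?

A: At the close of the stretch the calculation gives this: 98% into the stretch of the path in which the bonds change, the electronic energy at B3LYP-D3(BJ)/def2-SVP in the gas phase stands at 57.3 kcal/mol above the minimum at the reactant end of the path; C3-H7 is 1.11 Å long (bond order 0.88), C7-H7 is 2.11 Å long (0.04), C9-C6 is 2.53 Å long (0.07).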